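`C=C[C:1]([CH:5]=[CH2:6])=[O:7].C/[CH:3]=[CH:4]\C`

I start with the bonds to make: C6-C3 and O7-C4 have to form in `C=C[C:1]([CH:5]=[CH2:6])=[O:7].C/[CH:3]=[CH:4]\C>>C=C[C:1]1=[CH:5][CH2:6][C@H:3](C)[C@H:4](C)[O:7]1`. The drawing shows no bond that breaks outright.

As drawn, from left to right, this step is a hetero-Diels-Alder reaction of a heterodiene with an alkene.

Now I read the partners. In `C=C[C:1](=[O:7])[CH:5]=[CH2:6]`, C1 is double-bonded to O7 and carries two vinyl groups. One of those groups is C5 and C6, with C6 as its methylene end. The other vinyl group takes no part in the drawn change. It stays on C1 in the drawn product. So the chain that reacts runs O7, C1, C5, C6. In `C/[CH:3]=[CH:4]\C`, C3 is double-bonded to C4, and each of these two carbons bears one methyl group.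

Next I go round the drawn product. O7, C1, C5, C6, C3 and C4 make a ring of six atoms. O7 now joins C1 and C4. C6 now joins C5 and C3. I check the remaining drawn changes one at a time. C1-O7 drops to a single bond. C6-C5 drops to a single bond. C3-C4 drops to a single bond. C5-C1 rises to a double bond. That is all the bookkeeping the drawing demands.

The transition state is exo, with methyl as the reference group. Its height and its position are still open. I fix my terms now: the level is B3LYP-D3(BJ)/def2-SVP in the gas phase, the energies are given in electronic energy and a barrier is counted from the complex of the two partners, unless something else is named. Also, the bond orders are of Wiberg's kind, in the IAO basis.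

I begin the walk along the path by watching the pairs C6 with C3 and O7 with C4. At 3% of the stretch of the path in which the bonds change, the electronic energy at B3LYP-D3(BJ)/def2-SVP in the gas phase is 10.7 kcal/mol above the complex of the two partners, with C6-C3 at 2.60 Å (bond order 0.07), O7-C4 at 2.51 Å (0.05).

Where does the transition state lie? 46% of the stretch of the path in which the bonds change lies before the transition state.

How high is it? The climb comes out as a 21.8 kcal/mol barrier at B3LYP-D3(BJ)/def2-SVP in the gas phase, in electronic energy, above the complex of the two partners. Beside it stands a 27.0 kcal/mol barrier at ωB97M-V/def2-TZVP//B3LYP-D3(BJ)/def2-SVP in the gas phase, in electronic energy, above the complex of the two partners.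

How far have the forming bonds come at that point? The two forming bonds have made 38% of their change in bond order at the transition state, on average: by that measure (under 40% early, over 60% late) it is early; where it lies on the way, in per cent of the stretch, is another measure. I also note the shape of the path: along the path the bonds change in one stage.

I take that as settled and move on. Now the other side of the transition state: I read C6-C3 and O7-C4 once more. At 97% of the stretch of the path in which the bonds change, the electronic energy at B3LYP-D3(BJ)/def2-SVP in the gas phase is 11.9 kcal/mol below the complex of the two partners, with C6-C3 at 1.57 Å (bond order 0.96), O7-C4 at 1.63 Å (0.83). At 97% of that stretch the path is not yet at its end: the energy there lies 16.3 kcal/mol above the minimum at the product end of the path. For the whole step I record a -28.2 kcal/mol reaction energy at B3LYP-D3(BJ)/def2-SVP in the gas phase, in electronic energy, between the minima at the two ends of the path.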